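`CC(C)=[C:6]=[O:1].O=[C:5]=[C:2](Cl)Cl`

Two methyl groups sit on the carbon bonded to C6, the central atom of `CC(C)=[C:6]=[O:1]`, and C6 also carries O1. Two chlorines sit on C2 of `O=[C:5]=[C:2](Cl)Cl`, and C2 is bonded to C5, the central carbon of that ketene, which carries an oxygen. The reaction as drawn is `CC(C)=[C:6]=[O:1].O=[C:5]=[C:2](Cl)Cl>>CC(C)=[C:6]1[O:1][C:5](=O)[C:2]1(Cl)Cl`. The step drawn here, read from left to right, is a [2+2] cycloaddition of two ketenes to a 4-alkylidene beta-lactone (the diketene type). The new bonds are C2-C6 and C5-O1. C2-C5 drops to a single bond, and C6-O1 drops to a single bond. The drawn product holds a four-membered ring.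

From the structures one would expect O1 to attack C5. The forecaster expected the two chlorines to make C5 strongly electron-poor. It expected the two methyl groups to make O1 a better donor. The forecaster reasoned that this polarity match would let both bonds form in one asymmetric event. It expected a barrier under that of an ordinary thermal cycloaddition of two alkenes. The forecaster thought that giving up two cumulated double bonds for two new sigma bonds would release much energy. The forecaster reasoned that the four-membered ring and its neighbouring groups would give back part of that gain.

For the energies that follow, unless something else is named, an energy here is an electronic energy at ωB97M-V/def2-TZVP on geometries from B3LYP-D3(BJ)/def2-SVP in the gas phase, and a barrier is counted from the separated molecules. The calculation finds a 25.5 kcal/mol barrier in electronic energy above the separated molecules at ωB97M-V/def2-TZVP//B3LYP-D3(BJ)/def2-SVP in the gas phase. The blind forecast of 24.0 kcal/mol for the barrier in electronic energy above the separated molecules at ωB97M-V/def2-TZVP//B3LYP-D3(BJ)/def2-SVP in the gas phase lies 1.5 kcal/mol under the calculated value and counts as a hit.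

Zero-point energy comes next, with a 25.6 kcal/mol barrier in electronic energy with zero-point energy above the separated molecules at ωB97M-V/def2-TZVP//B3LYP-D3(BJ)/def2-SVP in the gas phase. Enthalpy then gives a 25.3 kcal/mol barrier in enthalpy above the separated molecules at ωB97M-V/def2-TZVP//B3LYP-D3(BJ)/def2-SVP in the gas phase. The harmonic treatment of free energy yields a 37.6 kcal/mol barrier in free energy (harmonic, 1 atm) above the separated molecules at ωB97M-V/def2-TZVP//B3LYP-D3(BJ)/def2-SVP in the gas phase. A change of standard state yields a 35.7 kcal/mol barrier in free energy (harmonic, 1 M) above the separated molecules at ωB97M-V/def2-TZVP//B3LYP-D3(BJ)/def2-SVP in the gas phase. The treatment of low modes after Grimme gives each vibration an entropy between that of a harmonic oscillator and that of a free rotor, closer to the rotor the softer the vibration, while zero-point energy and enthalpy stay harmonic. With that treatment the saddle point has a 38.3 kcal/mol barrier in free energy (low modes after Grimme, 1 atm) above the separated molecules at ωB97M-V/def2-TZVP//B3LYP-D3(BJ)/def2-SVP in the gas phase. The other standard state gives a 36.4 kcal/mol barrier in free energy (low modes after Grimme, 1 M) above the separated molecules at ωB97M-V/def2-TZVP//B3LYP-D3(BJ)/def2-SVP in the gas phase.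

The geometries now stay fixed while the method changes. Keeping the structures of the saddle point and of the minima on both sides as B3LYP-D3(BJ)/def2-SVP gave them, the barrier in electronic energy above the separated molecules in the gas phase is 22.5 kcal/mol at B3LYP-D3(BJ)/def2-SVP, 26.4 kcal/mol at M06-2X/6-311+G(d,p), 27.0 kcal/mol at ωB97X-D/def2-SVP, 29.4 kcal/mol at ωB97X-D/def2-TZVP and 25.5 kcal/mol at ωB97M-V/def2-TZVP. Taken one at a time, in electronic energy in the gas phase, the change from B3LYP-D3(BJ)/def2-SVP to M06-2X/6-311+G(d,p)//B3LYP-D3(BJ)/def2-SVP raises the barrier, counted from the separated molecules, by 3.9 kcal/mol. Likewise, in electronic energy in the gas phase, the change from B3LYP-D3(BJ)/def2-SVP to ωB97X-D/def2-SVP//B3LYP-D3(BJ)/def2-SVP raises the barrier, counted from the separated molecules, by 4.6 kcal/mol. On the same footing, in electronic energy in the gas phase, the change from B3LYP-D3(BJ)/def2-SVP to ωB97X-D/def2-TZVP//B3LYP-D3(BJ)/def2-SVP raises the barrier, counted from the separated molecules, by 6.9 kcal/mol.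

Continuum media come last. Going from the gas phase to a conductor-like polarizable continuum model of acetonitrile at B3LYP-D3(BJ)/def2-SVP, in electronic energy, moves the barrier, counted from the separated molecules, by 0.6 kcal/mol, which counts as about the same, and going from the gas phase to the SMD (solvation model based on density) continuum model of acetonitrile at B3LYP-D3(BJ)/def2-SVP, in electronic energy, moves the barrier, counted from the separated molecules, by 0.1 kcal/mol, which counts as about the same. For the remaining medium, going from the gas phase to a conductor-like polarizable continuum model of toluene at B3LYP-D3(BJ)/def2-SVP, in electronic energy, moves the barrier, counted from the separated molecules, by 0.4 kcal/mol, which counts as about the same, and going from the gas phase to the SMD (solvation model based on density) continuum model of toluene at B3LYP-D3(BJ)/def2-SVP, in electronic energy, moves the barrier, counted from the separated molecules, by 0.2 kcal/mol, which counts as about the same.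

The whole step has a reaction energy in electronic energy between the separate, relaxed molecules of the two sides at ωB97M-V/def2-TZVP//B3LYP-D3(BJ)/def2-SVP in the gas phase that comes to -41.6 kcal/mol. The blind forecast of -22.0 kcal/mol for the reaction energy in electronic energy between the separate, relaxed molecules of the two sides at ωB97M-V/def2-TZVP//B3LYP-D3(BJ)/def2-SVP in the gas phase lies 19.6 kcal/mol over the calculated value. The path has a reaction energy in electronic energy between the minima at the two ends of the path at ωB97M-V/def2-TZVP//B3LYP-D3(BJ)/def2-SVP in the gas phase that comes to -37.2 kcal/mol. The same path has a reaction energy in electronic energy between the minima at the two ends of the path at B3LYP-D3(BJ)/def2-SVP in the gas phase that comes to -34.4 kcal/mol.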